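`C[C:9](C)=[C:7](O)[C:8](O)=[CH2:1]`

Ring first: the bonds change among C9, C7, C8 and C1, and at the saddle point these reacting atoms form a ring of four atoms. The starting material is `C[C:9](C)=[C:7](O)[C:8](O)=[CH2:1]`, an open chain with C9 at one end and C1 at the other. C9 bears two methyl groups, C7 and C8 each bear a hydroxyl group, and C1 is a methylene end.

What has to happen, read straight off the drawings. C9-C1 forms, which joins the two chain ends. C7-C9 drops to a single bond. C8-C1 drops to a single bond. C7-C8 rises to a double bond. Nothing breaks outright, and no atom leaves the molecule. The result is `C[C:9]1(C)[CH2:1][C:8](O)=[C:7]1O`, where both hydroxyl groups now stand on the one remaining double bond and the two methyl groups stand on a saturated ring carbon next to the methylene group.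

Bookkeeping note to self: the level is B3LYP-D3(BJ)/def2-SVP in the gas phase and the energies are given in electronic energy, unless something else is named; a barrier is counted from the minimum at the reactant end of the path. The saddle point and the minima on both sides of it were optimised there; every other level below is a single point on those structures.

Questions I want answered for later. How high is the climb to this ring closure? How much does that number move when the level changes? Which way does each change go?

Shifts come before the absolute values. For one change of level, in electronic energy in the gas phase, the change from B3LYP-D3(BJ)/def2-SVP to M06-2X/def2-TZVP//B3LYP-D3(BJ)/def2-SVP raises the barrier, counted from the minimum at the reactant end of the path, by 2.4 kcal/mol. For the other, in electronic energy in the gas phase, the change from B3LYP-D3(BJ)/def2-SVP to ωB97M-V/def2-TZVP//B3LYP-D3(BJ)/def2-SVP moves the barrier, counted from the minimum at the reactant end of the path, by 0.8 kcal/mol, which counts as about the same.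

Now the barriers themselves, levels in the same order: with the saddle point and the minima on both sides kept as optimised at B3LYP-D3(BJ)/def2-SVP, the barrier in electronic energy above the minimum at the reactant end of the path in the gas phase comes to 44.1 kcal/mol at B3LYP-D3(BJ)/def2-SVP, 46.6 kcal/mol at M06-2X/def2-TZVP and 44.9 kcal/mol at ωB97M-V/def2-TZVP.

Reaction energies get their own paragraph. Between open chain and ring, the calculation returns a 9.9 kcal/mol reaction energy in electronic energy between the minima at the two ends of the path at B3LYP-D3(BJ)/def2-SVP in the gas phase. The next single point comes out as an 8.2 kcal/mol reaction energy in electronic energy between the minima at the two ends of the path at M06-2X/def2-TZVP//B3LYP-D3(BJ)/def2-SVP in the gas phase. The remaining entry for my notes is a 6.6 kcal/mol reaction energy in electronic energy between the minima at the two ends of the path at ωB97M-V/def2-TZVP//B3LYP-D3(BJ)/def2-SVP in the gas phase.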